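`C[SiH:5](C)[C:3](C1CC1)=[O:1]>>C[SiH:5](C)[O:1][C:3]C1CC1`

`C[SiH:5](C)[C:3](c1ccncc1)=[O:1]>>C[SiH:5](C)[O:1][C:3]c1ccncc1`

Taken from left to right as drawn, each of the two reactions is a 1,2-shift of silicon from carbon to oxygen in an acylsilane.

The cyclopropyl member and the 4-pyridyl member share the same three reacting atoms, Si5, C3 and O1, and the same change among them. On the left-hand side of each reaction stands an acylsilane: Si5, carrying two methyl groups and a hydrogen, is bonded to the carbonyl carbon C3, and C3 is double-bonded to O1. On the right-hand side, the silicon with its methyl groups and hydrogen stands on O1, and C3 has two bonds, one to O1 and one to the group that varies. Si5-O1 forms and is the new bond on the right-hand side. Si5-C3 breaks. C3-O1 drops to a single bond.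

The one group that is changed is bonded directly to C3 on both sides of each reaction, so it stands on an atom whose bonds change. It is the cyclopropyl group in the cyclopropyl member and the 4-pyridyl group in the 4-pyridyl member. The cyclopropyl group is a ring of three carbons. The 4-pyridyl group is a ring of six atoms, five carbons and one nitrogen, attached through the carbon opposite the nitrogen.

Only the level changes; the reaction energies stay electronic and in the gas phase; right-hand side less left-hand side, taken between the reactant and the product, each at its lowest located minimum: that is either member's reaction energy; the same structures, those optimised at B3LYP-D3(BJ)/def2-SVP, are used at both levels; two reaction energies within 1.0 kcal/mol of each other are too close to call; otherwise the more negative one is named as the lower.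

The cyclopropyl member has a reaction energy of 27.6 kcal/mol at B3LYP/def2-SVP, the 4-pyridyl member one of 28.9 kcal/mol; the difference comes to 1.3 kcal/mol, and the lower value belongs to the cyclopropyl member.

The reaction energies at B3LYP-D3(BJ)/def2-SVP are 29.2 kcal/mol (the cyclopropyl member) and 31.2 kcal/mol (the 4-pyridyl member): a difference of 2.0 kcal/mol, and the cyclopropyl member lies lower.

Run the 4-pyridyl member's reaction forwards and the cyclopropyl member's backwards, on paper: the energy of that exchange is the 4-pyridyl member's reaction energy less the cyclopropyl member's.

The cyclopropyl member's reaction energy shifts by +1.6 kcal/mol between B3LYP/def2-SVP and B3LYP-D3(BJ)/def2-SVP; the 4-pyridyl member's shifts by +2.3 kcal/mol; that takes the difference from +1.3 kcal/mol to +2.0 kcal/mol: a change of 0.7 kcal/mol.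

Within the class (98 counted pairs from 80 reactions), by size, reaction energies shift by 2.1 kcal/mol in the median and differences change by 0.3 kcal/mol; eight in ten differences change by no more than 0.5 kcal/mol; of 48 pairs with a lower member at B3LYP/def2-SVP, that member is still the lower at B3LYP-D3(BJ)/def2-SVP in 45, the other one in none, and the call is too close in 3; this pair is one of the pairs counted for the class.

In the case of one more pair from this class, take the difference as it stands at B3LYP/def2-SVP and use that value at B3LYP-D3(BJ)/def2-SVP: eight pairs out of ten stay within 0.5 kcal/mol; the ranking is kept in 45 of 48 ranked pairs; one reaction energy alone shifts by 2.1 kcal/mol in the median, at least double the 0.3 kcal/mol of a difference; whether either level is right in itself, these counts do not say.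

The rule, applied to this pair, misses by 0.7 kcal/mol, outside the 0.5 kcal/mol allowed; and the cyclopropyl member keeps the lower reaction energy from B3LYP/def2-SVP to B3LYP-D3(BJ)/def2-SVP.

How often such an estimate holds was counted on some computed cases of the class; for further cases it may hold less often.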